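`C1C[C:2](=[O+:9][O-:6])C1.CCC(=O)C1([SH:8])CC1`

The bonds to be made are C2-S8 and O6-H8, the bond to be broken is S8-H8, and the reaction as drawn is `C1C[C:2](=[O+:9][O-:6])C1.CCC(=O)C1([SH:8])CC1>>CCC(=O)C1([S:8][C:2]2([O:9][OH:6])CCC2)CC1`.

The step drawn here, read from left to right, is an addition of the S-H bond of a single thiol molecule across a carbonyl oxide, computed in the gas phase.

What is the carbonyl oxide? It holds a four-membered carbon ring. C2, an atom of that ring, is double-bonded to O9, which bears a formal positive charge. O9 is bonded in turn to O6, which bears a formal negative charge.

What is the thiol? It holds a three-membered carbon ring. One carbon of that ring carries a propanoyl group and the sulfur atom S8, and S8 bears H8.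

What changes at the sulfur? H8 leaves S8, and the S8-H8 bond is lost. C2 becomes the new partner of S8, and C2-S8 forms as a new bond.

What is the product? The two reactants become one neutral molecule, `CCC(=O)C1([S:8][C:2]2([O:9][OH:6])CCC2)CC1`. H8 passes to O6, where O6-H8 forms as a new bond. C2-O9 drops to a single bond. C2 now carries S8, O9 and its two ring neighbours, and O9, O6 and H8 make up a hydroperoxy group on C2. The formal charges on O9 and O6 are gone.

Both levels are run on one set of geometries, from B3LYP-D3(BJ)/def2-SVP; by reaction energy is meant the difference between the separate, relaxed molecules of the two sides; all energies are electronic energies in the gas phase.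

This step's reaction energy reads -49.1 kcal/mol at M06-2X/def2-TZVP and -48.5 kcal/mol at ωB97M-V/def2-TZVP: a shift of +0.6 kcal/mol.

For this class (92 counted steps), the median shift is +0.9 kcal/mol, with eight of ten between +0.7 kcal/mol and +1.2 kcal/mol; this step, one of those counted, lies under that span.

For a further step of this class, the reaction energy at ωB97M-V/def2-TZVP is estimated as the one at M06-2X/def2-TZVP plus 0.9 kcal/mol, give or take 0.3 kcal/mol, that span's farthest reach from its median; that margin is on the change of level alone.

Applied to this step, the rule turns -49.1 kcal/mol into -48.2 kcal/mol (plus 0.9 kcal/mol); the value computed at ωB97M-V/def2-TZVP is -48.5 kcal/mol; the two values lie 0.3 kcal/mol apart, inside the margin; if the 0.9 kcal/mol is left out, the gap comes to 0.6 kcal/mol; a step beyond the span's end nearer the median can still lie inside the margin, which is the span's longer side.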